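`C=C1C[CH2:6]C1.N=[C:2]=[NH:9]`

The bonds to be made are C6-C2 and N9-H6, and the bond to be broken is C6-H6, in the reaction `C=C1C[CH2:6]C1.N=[C:2]=[NH:9]>>[H]/N=[C:2](/[NH2:9])[CH:6]1CC(=C)C1`. The steps of one class all share one pattern of changing bonds between the same elements; in this step a carbon-carbon bond forms, a hydrogen-nitrogen bond forms, a carbon-hydrogen bond breaks and a carbon-nitrogen double bond becomes a single bond; the members are steps that start from two molecules, taken from a public data set and computed anew. Membership goes by the changing bonds and by which of them share an atom, not by what else the molecules bear; the largest member has 10 non-hydrogen atoms.

One molecule is methylenecyclobutane, a carbon ring of four atoms in which one ring carbon carries a double bond to a terminal methylene group. That ring carbon is bonded to two ring methylene carbons, and both of these are bonded to C6, the remaining ring atom. C6 is itself a methylene carbon: it bears H6 and one further hydrogen, and it carries no substituent. The other molecule is carbodiimide, a chain of three heavy atoms with C2 at its centre. C2 bears no hydrogen and is doubly bonded to N9 and to a second nitrogen, and each nitrogen bears one hydrogen. In this step H6 is transferred from C6 to N9, C2 takes up C6 as a carbon neighbour, and C2-N9 drops to a single bond. At the saddle point the reacting atoms C6, H6, N9 and C2 form a ring of four atoms. The product is an amidine: the new C6-C2 bond links the carbon ring to C2, which now bears N9 by a single bond and the second nitrogen by a double bond. N9 now bears two hydrogens, the former H6 among them, and C6 bears one hydrogen.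

B3LYP-D3(BJ)/def2-SVP for energies, geometries and harmonic frequencies alike, ideal gases at 298.15 K and 1 atm each; in this class two molecules meet at the saddle point, and barriers count from the separated molecules. A Gibbs free energy of activation adds to the electronic barrier the changes in zero-point energy, thermal enthalpy and, times minus the temperature, entropy. In electronic energy the barrier is 69.6 kcal/mol, in free energy 77.8 kcal/mol: this step's correction comes to +8.2 kcal/mol. +10.8 kcal/mol is the entropy term by itself: where two molecules moved and turned freely, one unit does so at the saddle point, and the rest has become vibration. 75 steps of the class are counted: their median correction is +9.0 kcal/mol, and four of five run from +7.4 kcal/mol to +11.2 kcal/mol; this step's correction lies inside that range. An estimate for a further step of the class: its electronic barrier and 9.0 kcal/mol on top, give or take 2.2 kcal/mol; at least four counted steps in five bear that out. 69.6 kcal/mol plus 9.0 kcal/mol makes 78.6 kcal/mol; computed: 77.8 kcal/mol; the gap, 0.8 kcal/mol, lies inside the margin.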